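Step for today: `CCO[C:6](=[CH2:7])[CH2:3][O:5][C:4](C(F)(F)F)=[NH:1]>>CCO[C:6]([CH2:7][NH:1][C:4](C(F)(F)F)=[O:5])=[CH2:3]`.

The forecaster thought of a cyclic transition state closed by the six atoms N1, C4, O5, C3, C6 and C7. The step drawn here, read from left to right, is a [3,3]-sigmatropic rearrangement of an allylic imidate to an amide (the Overman type).

Reading the drawing for myself: C3 is a methylene carbon joined to O5 and to C6. C6 carries the ethoxy group and a double bond to the methylene end C7. C4 carries the trifluoromethyl group and is joined to O5 by a single bond and to N1 by a double bond. On the right-hand side N1 is joined to C7, O5 is a carbonyl oxygen on C4, and C3 is now the methylene end on C6. So N1-C7 forms and O5-C3 breaks. C4-O5 rises to a double bond, N1-C4 drops to a single bond, C3-C6 rises to a double bond and C6-C7 drops to a single bond.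

The forecaster reasoned that the trifluoromethyl group on C4 would make the oxygen a better leaving group. It reasoned that this would favour early cleavage of O5-C3. The ethoxy group on C6 was thought to be a strong donor. The forecaster mistakenly thought that, as O5-C3 stretched, positive charge on the allyl fragment should spread onto the ethoxy oxygen, but that oxygen sits on the middle carbon C6, and conjugation shares the charge only between the ends, C3 and C7. The forecaster argued that this supposed spread onto oxygen would lower the barrier and give the transition state a partly ion-pair-like character. The forecaster expected O5-C3 to be long already and N1-C7 to be still extended. The forecaster reasoned that the amide carbonyl would supply a strong driving force. The forecaster judged the reorganisation of bonding balanced enough to place the transition state midway. The forecaster inferred one figure for the barrier and one distance each for N1-C7 and O5-C3.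

Now to the calculation, and how high the step is. Unless the sentence names something else, read every energy as free energy (harmonic, 1 M) at ωB97M-V/def2-TZVP on geometries from B3LYP-D3(BJ)/def2-SVP in the gas phase and every barrier as measured from the reactant at its lowest located minimum. The calculation gives a barrier of 43.3 kcal/mol at ωB97M-V/def2-TZVP//B3LYP-D3(BJ)/def2-SVP in the gas phase, in free energy (harmonic, 1 M), above the reactant at its lowest located minimum. The blind forecast of 26.0 kcal/mol for the barrier in free energy (harmonic, 1 M) above the reactant at its lowest located minimum at ωB97M-V/def2-TZVP//B3LYP-D3(BJ)/def2-SVP in the gas phase came out 17.3 kcal/mol too low. The other end of the step lies at a reaction energy of -18.0 kcal/mol at ωB97M-V/def2-TZVP//B3LYP-D3(BJ)/def2-SVP in the gas phase, in free energy (harmonic, 1 M), between the reactant and the product, each at its lowest located minimum.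

What does the saddle point look like? Its six reacting atoms form a ring that lies roughly as in the chair form of cyclohexane. The breaking bond enters with O5-C3 at 1.44 Å at the reactant end of the path, and the optimised saddle point has O5-C3 at 2.05 Å at the transition state. The forecast of 2.10 Å for O5-C3 came out 0.05 Å too long, which counts as a hit. In the same structure the forming bond appears as N1-C7 at 2.20 Å, and the path ends with N1-C7 at 1.44 Å at the product end of the path. The blind forecast of 2.20 Å for N1-C7 at the transition state came out exactly right, which counts as a hit.

And how far has each bond come? By bond order is meant the Wiberg bond order in the IAO basis, by charge the IAO charge, at B3LYP-D3(BJ)/def2-SVP. The two bonds that form and break carry N1-C7 with a bond order of 0.32 at the transition state and O5-C3 with a bond order of 0.34. At C4 the ring has N1-C4 with a bond order of 1.51 and C4-O5 with a bond order of 1.42. On the allyl arc it has C3-C6 with a bond order of 1.37 and C6-C7 with a bond order of 1.42. The path runs in one stage. N1-C7 has made 32% of its change in bond order at the transition state, and O5-C3 has made 63% of its change in bond order. O5-C3 is further along than N1-C7 at the transition state. On average the two forming and breaking bonds stand at 48% of their change in bond order at the transition state. The blind forecast that the transition state would be central holds: the transition state is central.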